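In `COC(=O)[C@@H]1C[C@@H:2]2[C:3](C(=O)OC)=[CH:7][C@H:1]1[C:5](=O)[O:9]2>>COC(=O)[C@@H]1C[CH:2]=[C:3](C(=O)OC)[CH:7]=[CH:1]1.O=[C:5]=[O:9]`, C1-C5 and C2-O9 have to break, and no bond has to form between atoms that start apart. The reactant is a lactone carrying two methyl ester groups. Its all-carbon ring has six atoms. C1 and C2 are both ring carbons, joined through C7 and C3 on one side, and C3 and C7 share the ring's one double bond. On the other side, C1 is joined to a ring carbon bearing one hydrogen and one of the ester groups, and that carbon is joined through a methylene carbon to C2. The lactone link spans the ring: C1 holds C5, the carbonyl carbon, C2 holds O9, the ring oxygen of the lactone, and C5 and O9 are bonded to each other. The other ester group stands on C3, next to C2; C1, C2 and C7 each carry one hydrogen. C5 and O9 leave as carbon dioxide, where O9-C5 rises to a double bond. In the ring, C1-C7 rises to a double bond, C3-C2 rises to a double bond and C7-C3 drops to a single bond, which leaves a conjugated diene.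

As drawn, this reaction is a retro-Diels-Alder loss of carbon dioxide from the bicyclic adduct of a 2-pyrone and an alkene; a card (the numbers of one class's reactions, counted together) of that class is counted over 57 such reactions that we have computed ourselves; without exception they start from the adduct of 2-pyrone, methyl 2-pyrone-3-carboxylate or methyl 2-pyrone-5-carboxylate, and a monosubstituted alkene. Measured from the minimum at the reactant end of the path, every barrier here is an electronic energy at ωB97M-V/def2-TZVP//B3LYP-D3(BJ)/def2-SVP in the gas phase. Eight of ten barriers of the card lie between 35.9 kcal/mol and 39.8 kcal/mol; the median is 38.5 kcal/mol. The card checks itself: one member is left out and estimated by the median of the rest, and so each in turn; the mean miss is 1.1 kcal/mol, and 81% of the members are met within two kcal/mol. Without this reaction in the count the card's median, its estimate, is 38.5 kcal/mol. This reaction's calculated barrier is 37.5 kcal/mol. The range of eight in ten of the card's barriers has this one inside it. The estimate stands 1.0 kcal/mol too high, which is about as large as the 1.1 kcal/mol that the card errs by on the mean. At the saddle point, in eight of ten of the card's reactions C1-C5 measures between 1.79 Å and 1.84 Å; the card's estimate is 1.83 Å, the calculated length 1.82 Å; in eight of ten of the card's reactions C2-O9 measures between 2.12 Å and 2.19 Å; the card's estimate is 2.14 Å, the calculated length 2.16 Å.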